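Look first at the drawing, `CC(=O)[C:8]1=[C:5](C)[CH2:9][S@@:1](=O)[O:4][CH2:6]1`. Which groups sit on the reacting atoms? The ring has six atoms: S1, O4, C6, C8, C5 and C9. An acetyl group sits on C8 and a methyl group on C5, and these two carbons share the ring double bond. C9 is a methylene carbon bonded to S1, and C6 is a methylene carbon bonded to the ring oxygen O4. S1 also carries a second oxygen outside the ring.

What has to happen to this ring? You can read it off the reaction as drawn: `CC(=O)[C:8]1=[C:5](C)[CH2:9][S@@:1](=O)[O:4][CH2:6]1>>CC(=O)[C:8]([C:5](C)=[CH2:9])=[CH2:6].O=[S:1]=[O:4]`. C9-S1 breaks and C6-O4 breaks, and the ring comes apart into a diene and sulfur dioxide. C9-C5 rises to a double bond, C8-C6 rises to a double bond, C5-C8 drops to a single bond and O4-S1 rises to a double bond.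

So where is the fork? The bonds are the same on both paths, and the two go by their names, endo and exo. Each transition state holds a ring of six reacting atoms.

What could you say before any calculation? The forecaster pictured the sulfinyl oxygen leaning over the forming diene in the endo shape. It reasoned that the polarized sulfur-oxygen bond would make a stabilizing contact with the forming double bonds at C8 and C5. It thought that the exo shape would lose that contact. It expected the sulfur lone pair to sit over the diene there, and that would be repulsive. The forecaster judged that the acetyl and methyl groups would stay clear of the endo oxygen. The forecaster expected that the endo path would have the lower barrier, and it guessed a size for the gap as well.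

Unless something else is named, an energy here is an electronic energy at ωB97M-V/def2-TZVP on geometries from B3LYP-D3(BJ)/def2-SVP in the gas phase and a barrier is counted from the reactant at its lowest located minimum. Concerning the two barriers, the blind forecast that the endo path would have the lower barrier holds: the barrier in electronic energy above the reactant at its lowest located minimum at ωB97M-V/def2-TZVP//B3LYP-D3(BJ)/def2-SVP in the gas phase on the exo path, 24.0 kcal/mol, is higher than that on the endo path, 21.2 kcal/mol. The blind forecast of 2.0 kcal/mol for the gap by which the endo path would lie below the other, both barriers taken in electronic energy above the reactant at its lowest located minimum at ωB97M-V/def2-TZVP//B3LYP-D3(BJ)/def2-SVP in the gas phase, came out 0.8 kcal/mol too small, which counts as a hit.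

The verdict comes next: the endo path is favoured over the exo path, of the paths computed, and the barrier in electronic energy above the reactant at its lowest located minimum at ωB97M-V/def2-TZVP//B3LYP-D3(BJ)/def2-SVP in the gas phase of the exo path lies 2.8 kcal/mol above that of the endo path. What about the method behind the geometries? The barrier in electronic energy above the reactant at its lowest located minimum at B3LYP-D3(BJ)/def2-SVP in the gas phase on the endo path, 17.0 kcal/mol, is lower than that on the exo path, 19.3 kcal/mol. And what of the far end of the path, the separated diene and sulfur dioxide? The reaction energy in electronic energy between the separate, relaxed molecules of the two sides at ωB97M-V/def2-TZVP//B3LYP-D3(BJ)/def2-SVP in the gas phase on the endo path, 9.6 kcal/mol, and that on the exo path, 9.6 kcal/mol, are about the same.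

Now turn to the saddle points themselves, where you can compare the two breaking bonds. One convention comes in here: by bond order is meant the Wiberg bond order in the IAO basis, by charge the IAO charge, at B3LYP-D3(BJ)/def2-SVP. The endo saddle point has C9-S1 at 2.29 Å and C6-O4 at 1.95 Å at the endo transition state. On the exo path you find C9-S1 at 2.36 Å and C6-O4 at 1.96 Å at the exo transition state. How far has each path come at its saddle point? The transition state is central in both paths. Take the exo structure on its own next: at the exo transition state, C6-O4 and C9-S1 are about equally far along.

What do you see when you set the two structures side by side? The two paths are about the same in the C6-O4 distance, the charge on C9, the charge on C6, the charge on O4 and the charge on S1, all at the transition state. One distance stands apart. C9-S1 at the endo transition state, 2.29 Å, is shorter than that bond at the exo transition state, 2.36 Å.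

Does the C9-S1 distance at the transition state go along with the barrier?

In this pair the lower barrier in electronic energy above the reactant at its lowest located minimum at ωB97M-V/def2-TZVP//B3LYP-D3(BJ)/def2-SVP in the gas phase goes with the shorter C9-S1 distance at the transition state.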